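On `[CH:3]#[N+:8][NH-:1]` the reacting atoms carry hydrogen and nothing else: C3 has one hydrogen, N1 has one hydrogen, and N8 between them has none. This chain is drawn with formal charges, a plus on N8 and a minus on N1. On `C[Si](C)(C)C[C:6]#[CH:5]` the triple bond has two different ends. C5 is the bare end with its hydrogen. C6 carries a methylene, and the methylene carries the trimethylsilyl group, so silicon stands one carbon away from C6 and is bonded to no reacting atom.

Drawn in full, the step is `[CH:3]#[N+:8][NH-:1].C[Si](C)(C)C[C:6]#[CH:5]>>C[Si](C)(C)C[c:6]1[nH:1][n:8][cH:3][cH:5]1`. The labels across the arrow tell which ends meet. C3 ends up joined to C5 and N1 ends up joined to C6, so the chain of three atoms and the two alkyne carbons close into a pyrazole ring of five atoms. C3-C5 and N1-C6 are the two new bonds, and both belong to this one step. In the product C6 stands between N1 and C5, and C5 stands between C6 and C3. The methylene stays on C6 and now hangs from the ring. No hydrogen moves: C3, C5 and N1 each keep the one they started with, and nothing at silicon changes. C3-N8 and C5-C6 are drawn as triple bonds on the left and as ring bonds on the right, and N8-N1 is a ring bond on the right as well.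

Energies are electronic, at B3LYP-D3(BJ)/def2-SVP; the barrier is counted from the complex of the two partners; each number in a solvent rests on single points at the gas-phase geometries and is set against the gas phase; 0.5 kcal/mol or less counts as about the same. For this step the calculation finds a barrier of 13.2 kcal/mol in the gas phase. At the saddle point the reacting atoms form a ring of five atoms. Acetonitrile raises the barrier by 1.1 kcal/mol in the conductor-like model and raises it by 0.2 kcal/mol in SMD: the second counts as about the same as in the gas phase. The trimethylsilyl group stands outside that ring, joined to C6 through the methylene. Toluene raises the barrier by 0.6 kcal/mol in the conductor-like model and lowers it by 0.1 kcal/mol in SMD: the second counts as about the same as in the gas phase. Acetonitrile and toluene leave the barrier about where the other does, 0.5 kcal/mol apart, both in the conductor-like model. By charge is meant the IAO charge. The labelled atoms are C3, N8 and N1 of the chain and C5 and C6 of the alkyne; at them C3-C5 and N1-C6 form, and C3-N8, C5-C6 and N8-N1 change. At the transition state the labelled atoms bear 0.22 e less charge, signs aside, than at the reactant end of the path. Of every 100 steps computed alike whose labelled atoms bear over 0.10 e less charge, signs aside, at the transition state, acetonitrile in the conductor-like model lowers the barrier in 31, leaves it about the same in 36 and raises it in 33: this step is one of the 33 with the higher barrier; in SMD acetonitrile leaves this step's barrier about the same.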